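`CN(C)C(=O)[CH:9]=[N+:6]=[N-:1].CS[C:4]#[C:3]C`

What does the group on C9 do to the barrier when phenyl gives way to dimethylcarbamoyl? I start with the structures. The dimethylcarbamoyl member comes drawn with its labels: `CN(C)C(=O)[CH:9]=[N+:6]=[N-:1].CS[C:4]#[C:3]C>>CS[C:4]1=[C:3](C)[N:1]=[N:6][C@H:9]1C(=O)N(C)C`. The phenyl member is drawn alike: `c1ccc([CH:9]=[N+:6]=[N-:1])cc1.CS[C:4]#[C:3]C>>CS[C:4]1=[C:3](C)[N:1]=[N:6][C@@H:9]1c1ccccc1`. I read the atoms off. In each of the two varied reactants, C9, N6 and N1 form a chain. In the other molecule, `C[C:3]#[C:4]SC`, C4 carries the sulfur, C3 carries a methyl group, and the two carbons share a triple bond. Two bonds form: C9-C4 and N1-C3. The ring that closes has five atoms: C9, N6, N1, C3 and C4.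

Now the change. The varied group stands on C9. C9 is one of the atoms that gains a bond, so the change sits directly on a reacting atom. Nothing else differs between the two reactions. I put my questions down. How high is each barrier? How far has each new bond come at each transition state? Where does each step end?

I take the barrier now. I settle the terms at once: the setting, unless another is named: electronic energy, ωB97M-V/def2-TZVP//B3LYP-D3(BJ)/def2-SVP, the gas phase, with a barrier measured from the separated molecules. Across the pair, from the phenyl member to the dimethylcarbamoyl member the barrier in electronic energy above the separated molecules at ωB97M-V/def2-TZVP//B3LYP-D3(BJ)/def2-SVP in the gas phase goes up by 3.6 kcal/mol, from 15.7 kcal/mol to 19.3 kcal/mol.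

Next I look at the transition states. The group stands on C9. The bond I ask about now is C9-C4. Then I ask about N1-C3, at the other end of the chain. To talk about progress I need a yardstick: the bond orders are of Wiberg's kind, in the IAO basis, at B3LYP-D3(BJ)/def2-SVP. Where on the path do the two saddle points stand? The transition state is early in both members. Now the dimethylcarbamoyl member, bond against bond. How do C9-C4 and N1-C3 compare there? At the transition state of the dimethylcarbamoyl member, C9-C4 and N1-C3 are about equally far along. Then I lay the phenyl member beside it. The two members are about the same in the mean share of their change in bond order that the two forming bonds have made, the share of its change in bond order that C9-C4 has made, the share of its change in bond order that N1-C3 has made and the synchronicity, all at the transition state.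

That leaves the end of the step. Each product holds the closed ring, with C9 bonded to C4 and N1 bonded to C3: `CSC1=C(C)N=N[C@H]1C(=O)N(C)C` for the dimethylcarbamoyl member and `CSC1=C(C)N=N[C@@H]1c1ccccc1` for the phenyl member. I set the two ends side by side: the reaction energy in electronic energy between the separate, relaxed molecules of the two sides at ωB97M-V/def2-TZVP//B3LYP-D3(BJ)/def2-SVP in the gas phase for the dimethylcarbamoyl member, -51.6 kcal/mol, is higher than that for the phenyl member, -54.6 kcal/mol. One pair of numbers remains. I hold the two barriers up once more, and the barrier in electronic energy above the separated molecules at B3LYP-D3(BJ)/def2-SVP in the gas phase for the phenyl member, 12.1 kcal/mol, is lower than that for the dimethylcarbamoyl member, 14.4 kcal/mol.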